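`CC(=O)O/[CH:9]=[CH:3]/[CH:7]=[CH:6]/C.c1coc([CH:1]=[O:2])n1`

A ring of six atoms, C9, C3, C7, C6, O2 and C1, carries the bond changes at the saddle point of this reaction: `CC(=O)O/[CH:9]=[CH:3]/[CH:7]=[CH:6]/C.c1coc([CH:1]=[O:2])n1>>CC(=O)O[C@H:9]1[CH:3]=[CH:7][C@@H:6](C)[O:2][C@@H:1]1c1ncco1`. As drawn, from left to right, this step is a hetero-Diels-Alder reaction of a diene with a heterodienophile. The diene `C/[CH:6]=[CH:7]/[CH:3]=[CH:9]/OC(C)=O` is a chain of four carbons, C9, C3, C7 and C6, drawn with double bonds at C9-C3 and C7-C6. C9 carries the acetate oxygen and C6 carries a methyl group. The heterodienophile `[O:2]=[CH:1]c1ncco1` brings the carbonyl group C1-O2, and C1 is attached to a five-membered ring containing oxygen and nitrogen. C9-C1 forms between the end of the diene that carries the acetate oxygen and the carbonyl carbon. C6-O2 forms between the end that carries the methyl group and the carbonyl oxygen. C3-C7 rises to a double bond, C9-C3 drops to a single bond, C7-C6 drops to a single bond and C1-O2 drops to a single bond. The product `CC(=O)O[C@H:9]1[CH:3]=[CH:7][C@@H:6](C)[O:2][C@@H:1]1c1ncco1` is a six-membered ring with O2 as its one ring oxygen.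

The saddle point, exo in shape, and the minima on both sides were optimised at B3LYP-D3(BJ)/def2-SVP in gas phase; every other level here is a single point on those structures. How high does this saddle point stand above the separated molecules? How far does that height depend on the level of theory?

What follows is electronic energy at B3LYP-D3(BJ)/def2-SVP in the gas phase, with each barrier counted from the separated molecules, wherever nothing else is named. Two single-point levels are taken up here, and the first of them changes the basis set alone. Set against B3LYP-D3(BJ)/def2-SVP, B3LYP-D3(BJ)/6-31G(d)//B3LYP-D3(BJ)/def2-SVP moves the barrier, counted from the separated molecules, by 0.1 kcal/mol: the two values count as about the same; both barriers are in electronic energy in the gas phase. The second changes both the functional and the basis set. Set against B3LYP-D3(BJ)/def2-SVP, PBE0-D3(BJ)/def2-TZVP//B3LYP-D3(BJ)/def2-SVP raises the barrier, counted from the separated molecules, by 2.6 kcal/mol; both barriers are in electronic energy in the gas phase.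

What, then, are the barriers themselves, level by level? The level of the optimisation assigns the step a barrier of 13.0 kcal/mol in electronic energy above the separated molecules at B3LYP-D3(BJ)/def2-SVP in the gas phase. The first single point yields a barrier of 13.1 kcal/mol in electronic energy above the separated molecules at B3LYP-D3(BJ)/6-31G(d)//B3LYP-D3(BJ)/def2-SVP in the gas phase. The second single point yields a barrier of 15.6 kcal/mol in electronic energy above the separated molecules at PBE0-D3(BJ)/def2-TZVP//B3LYP-D3(BJ)/def2-SVP in the gas phase.

The same three levels also describe the whole step, from the two reactants to the product. The level of the optimisation assigns it a reaction energy that comes to -24.4 kcal/mol in electronic energy between the separate, relaxed molecules of the two sides at B3LYP-D3(BJ)/def2-SVP in the gas phase. The first single point yields a reaction energy that comes to -24.2 kcal/mol in electronic energy between the separate, relaxed molecules of the two sides at B3LYP-D3(BJ)/6-31G(d)//B3LYP-D3(BJ)/def2-SVP in the gas phase. The second single point yields a reaction energy that comes to -26.5 kcal/mol in electronic energy between the separate, relaxed molecules of the two sides at PBE0-D3(BJ)/def2-TZVP//B3LYP-D3(BJ)/def2-SVP in the gas phase.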